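Notes to self, drawing first. What sits on the reacting atoms in `O=C(C(F)(F)F)[C:8]#[N+:6][S-:2].FC(F)(F)/[N:7]=[CH:9]/c1ccccc1>>O=C(C(F)(F)F)[C:8]1=[N:6][S:2][C@H:9](c2ccccc2)[N:7]1C(F)(F)F`: C8 carries a trifluoroacetyl group, N7 a trifluoromethyl group, C9 a phenyl ring and one hydrogen, and S2 is terminal, bonded to N6 alone. As drawn, from left to right, this step is a 1,3-dipolar cycloaddition of a nitrile sulfide to an imine. The left side has two separate molecules. `O=C([C:8]#[N+:6][S-:2])C(F)(F)F` is the nitrile sulfide: its reacting chain runs C8, N6, S2, with a triple bond C8-N6, a formal plus charge on N6 and a formal minus charge on S2. `FC(F)(F)/[N:7]=[CH:9]/c1ccccc1` is the imine, with its double bond N7-C9. The right side has one molecule, `O=C([C:8]1=[N:6][S:2][C@H:9](c2ccccc2)[N:7]1C(F)(F)F)C(F)(F)F`. It holds a five-membered ring made of one sulfur, two nitrogens and two carbons. Two bonds are new: C8-N7 forms between the nitrile carbon and the imine nitrogen, and S2-C9 forms between the sulfur and the imine carbon. C8-N6 is drawn triple in the nitrile sulfide and double in the product. N7-C9 drops to a single bond. N7 now has three single bonds, to C8, to C9 and to its trifluoromethyl group. C9 is a stereocentre in the product, drawn as one enantiomer. N6 and S2 carry no formal charge on the right. The geometries come from B3LYP-D3(BJ)/def2-SVP and stay the same at both levels; each reaction energy is taken between the separate, relaxed molecules of the two sides; the energies are electronic, in the gas phase. The reaction energy of this step is -38.5 kcal/mol at M06-2X/def2-TZVP, -44.0 kcal/mol at ωB97M-V/def2-TZVP; the shift is -5.5 kcal/mol. Over 71 counted steps of this class, the median shift is -4.5 kcal/mol and eight of ten fall between -5.2 kcal/mol and -3.7 kcal/mol; not among those counted, this step lies under that span. Given a further step of the class, take 4.5 kcal/mol off its reaction energy at M06-2X/def2-TZVP to estimate the one at ωB97M-V/def2-TZVP, with a margin of 0.8 kcal/mol (how far that span reaches from its median); the margin tells how well the one level can stand in for the other in this class, not how accurate either is. This step by the rule: -38.5 kcal/mol less 4.5 kcal/mol comes to -43.0 kcal/mol, where ωB97M-V/def2-TZVP gives -44.0 kcal/mol, a gap of 1.0 kcal/mol, outside the margin; taken over unchanged, the value at M06-2X/def2-TZVP would lie 5.5 kcal/mol from the one at ωB97M-V/def2-TZVP.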